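Student: How high is the barrier of this azide and alkyne step, and is there one number for it?

Tutor: One saddle point can carry several correct numbers, so let us go patiently from the structures. Look at the drawing: `COC(=O)[N:2]=[N+:8]=[N-:7].CS[C:4]#[C:6]C>>COC(=O)[n:2]1[n:8][n:7][c:4](SC)[c:6]1C`. On the azide, the ester group sits on N2, N8 stands in the middle, and N7 is the free end. On the alkyne, C4 carries the sulfur with its methyl group, and C6 carries a plain methyl group. Two bonds must form: N2-C6 and N7-C4. The product carries a five-membered ring of three nitrogens and two carbons. The step drawn here, read from left to right, is a 1,3-dipolar cycloaddition of an azide to an alkyne.

From the structures alone, the forecaster reasoned that the ester group would make N2 electron-poor. It thought that sulfur would donate electron density into the triple bond and build up charge at C6. The forecaster expected this pairing of N2 and C6 to lower the barrier relative to an unactivated azide and alkyne, though it was probably mistaken to treat N2 as the electrophilic end, which in an azide is the free end, here N7. The groups on both alkyne ends and the bending of the azide should add some cost. The forecaster reasoned that the reaction should be strongly favourable, with two pi bonds traded for two sigma bonds. The new ring should add to that gain.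

Now we need a number, and a number needs its terms. Here, unless something else is named, barriers are counted from the complex of the two partners and given in electronic energy, in the gas phase, at ωB97M-V/def2-TZVP//B3LYP-D3(BJ)/def2-SVP. On those terms, the step has a barrier of 25.7 kcal/mol at ωB97M-V/def2-TZVP//B3LYP-D3(BJ)/def2-SVP in the gas phase, in electronic energy, above the complex of the two partners. The blind forecast of 24.0 kcal/mol for the barrier in electronic energy above the complex of the two partners at ωB97M-V/def2-TZVP//B3LYP-D3(BJ)/def2-SVP in the gas phase came out 1.7 kcal/mol too low, which counts as a hit.

Next, keep the structures and change only the method. With the saddle point and the minima on both sides kept as optimised at B3LYP-D3(BJ)/def2-SVP, the barrier in electronic energy above the complex of the two partners in the gas phase comes to 22.2 kcal/mol at B3LYP-D3(BJ)/def2-SVP, 28.8 kcal/mol at M06-2X/def2-TZVP, 26.9 kcal/mol at ωB97X-D/def2-TZVP and 25.7 kcal/mol at ωB97M-V/def2-TZVP. Take the shifts one method at a time. In electronic energy in the gas phase, the change from B3LYP-D3(BJ)/def2-SVP to M06-2X/def2-TZVP//B3LYP-D3(BJ)/def2-SVP raises the barrier, counted from the complex of the two partners, by 6.6 kcal/mol. Likewise, in electronic energy in the gas phase, the change from B3LYP-D3(BJ)/def2-SVP to ωB97X-D/def2-TZVP//B3LYP-D3(BJ)/def2-SVP raises the barrier, counted from the complex of the two partners, by 4.7 kcal/mol.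

Swap the medium last. At B3LYP-D3(BJ)/def2-SVP, in electronic energy, a conductor-like polarizable continuum model of acetonitrile in place of the gas phase moves the barrier, counted from the complex of the two partners, by 0.0 kcal/mol: the two values count as about the same. Next, at B3LYP-D3(BJ)/def2-SVP, in electronic energy, the SMD (solvation model based on density) continuum model of acetonitrile in place of the gas phase moves the barrier, counted from the complex of the two partners, by 0.7 kcal/mol: the two values count as about the same. Then, at B3LYP-D3(BJ)/def2-SVP, in electronic energy, a conductor-like polarizable continuum model of toluene in place of the gas phase moves the barrier, counted from the complex of the two partners, by 0.1 kcal/mol: the two values count as about the same. Finally, at B3LYP-D3(BJ)/def2-SVP, in electronic energy, the SMD (solvation model based on density) continuum model of toluene in place of the gas phase moves the barrier, counted from the complex of the two partners, by 1.0 kcal/mol: the two values count as about the same.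

And where does the step lead? The path shows a reaction energy of -58.6 kcal/mol at B3LYP-D3(BJ)/def2-SVP in the gas phase, in electronic energy, between the minima at the two ends of the path. The step carries a reaction energy of -60.7 kcal/mol at ωB97M-V/def2-TZVP//B3LYP-D3(BJ)/def2-SVP in the gas phase, in electronic energy, between the minima at the two ends of the path. The blind forecast of -60.0 kcal/mol for the reaction energy in electronic energy between the minima at the two ends of the path at ωB97M-V/def2-TZVP//B3LYP-D3(BJ)/def2-SVP in the gas phase came out 0.7 kcal/mol too high, which counts as a hit.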